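Two bonds have to form in `C[C:3]#[N+:9][O-:1].CCN(C)[C:4]#[N:8]>>CCN(C)[c:4]1[o:1][n:9][c:3](C)[n:8]1`: C3-N8 and O1-C4. Nothing has to break as drawn. I read the left side now. C3 carries a methyl group and is triple-bonded to N9, and N9 carries O1. C4 carries the nitrogen with its ethyl and methyl groups, and C4 is triple-bonded to N8. On the right side, C4, O1, N9, C3 and N8 make up one ring of five atoms. Each new bond joins an end of one molecule to an end of the other.

As drawn, from left to right, this step is a 1,3-dipolar cycloaddition of a nitrile oxide to a nitrile.

Now I fix the structures. The saddle point and the minima on both sides were optimised at B3LYP-D3(BJ)/def2-SVP. At the saddle point the reacting atoms form a ring of five atoms. Every other level I use is a single point on those structures. I have two open questions. What does each other level do to the barrier? And what does each level give for the reaction energy? Unless something else is named, an energy here is an electronic energy at B3LYP-D3(BJ)/def2-SVP in the gas phase, and a barrier is counted from the separated molecules.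

I take the shifts one level at a time. I begin with B3LYP/def2-SVP. Set against B3LYP-D3(BJ)/def2-SVP, B3LYP/def2-SVP//B3LYP-D3(BJ)/def2-SVP raises the barrier, counted from the separated molecules, by 4.8 kcal/mol, both in electronic energy in the gas phase. Then I keep the functional of the geometry's level and change the basis set. Set against B3LYP-D3(BJ)/def2-SVP, B3LYP-D3(BJ)/6-31G(d)//B3LYP-D3(BJ)/def2-SVP moves the barrier, counted from the separated molecules, by 0.6 kcal/mol, which counts as about the same, both in electronic energy in the gas phase. Next I keep that basis set and change the functional. Set against B3LYP-D3(BJ)/def2-SVP, M06-2X/6-31G(d)//B3LYP-D3(BJ)/def2-SVP raises the barrier, counted from the separated molecules, by 3.5 kcal/mol, both in electronic energy in the gas phase. Now I change both the functional and the basis set. Set against B3LYP-D3(BJ)/def2-SVP, ωB97X-D/def2-TZVP//B3LYP-D3(BJ)/def2-SVP raises the barrier, counted from the separated molecules, by 6.2 kcal/mol, both in electronic energy in the gas phase.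

With the shifts settled, I write down the heights themselves, in the same order of levels. Keeping the structures of the saddle point and of the minima on both sides as B3LYP-D3(BJ)/def2-SVP gave them, the barrier in electronic energy above the separated molecules in the gas phase is 8.2 kcal/mol at B3LYP-D3(BJ)/def2-SVP, 13.0 kcal/mol at B3LYP/def2-SVP, 7.6 kcal/mol at B3LYP-D3(BJ)/6-31G(d), 11.7 kcal/mol at M06-2X/6-31G(d) and 14.4 kcal/mol at ωB97X-D/def2-TZVP.

Now the reaction energies, level by level. I start from a reaction energy of -64.8 kcal/mol in electronic energy between the separate, relaxed molecules of the two sides at B3LYP-D3(BJ)/def2-SVP in the gas phase. Beside it I write a reaction energy of -60.3 kcal/mol in electronic energy between the separate, relaxed molecules of the two sides at B3LYP/def2-SVP//B3LYP-D3(BJ)/def2-SVP in the gas phase. The next entry is a reaction energy of -66.8 kcal/mol in electronic energy between the separate, relaxed molecules of the two sides at B3LYP-D3(BJ)/6-31G(d)//B3LYP-D3(BJ)/def2-SVP in the gas phase. Then I note a reaction energy of -71.9 kcal/mol in electronic energy between the separate, relaxed molecules of the two sides at M06-2X/6-31G(d)//B3LYP-D3(BJ)/def2-SVP in the gas phase. I close the list with a reaction energy of -65.5 kcal/mol in electronic energy between the separate, relaxed molecules of the two sides at ωB97X-D/def2-TZVP//B3LYP-D3(BJ)/def2-SVP in the gas phase.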